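Which bonds have to be broken and which made in this step, `COC(=O)[C:10]1=[C:1](C(F)(F)F)[C@H:2]2[CH:8]=[CH:5][C@@H:6]1[CH2:7][CH2:3]2>>COC(=O)[c:10]1[c:1](C(F)(F)F)[cH:2][cH:8][cH:5][cH:6]1.[CH2:7]=[CH2:3]`?

The step drawn here, read from left to right, is a retro-Diels-Alder loss of an alkene from a bicyclooctadiene to an arene.

C2-C3 and C6-C7 are the two bonds that break. Nothing is joined that was apart: every other change lies in a bond that the reactant already has. C7-C3 rises to a double bond. C2-C1, C2-C8, C10-C6 and C6-C5 gain double-bond character, while C1-C10 and C5-C8, the two double bonds of the reactant, lose part of theirs.

How are these atoms arranged in the reactant? It is one bicyclic molecule with two bridgehead carbons, C2 and C6, each bearing one hydrogen. Three two-carbon bridges join them. One bridge is C1 and C10, joined by a double bond; the second is C8 and C5, also joined by a double bond; the third is the saturated pair C3 and C7, with C3 attached to C2 and C7 attached to C6.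

What sits at the reacting atoms? C10 carries the methyl ester group and C1 carries the trifluoromethyl group, so both substituents stand on one alkene bridge. C8 and C5 each bear one hydrogen. C3 and C7 are methylene carbons with no substituent.

What comes out? One molecule gives two. The six-membered ring of C1, C2, C8, C5, C6 and C10 is now a benzene ring, with the ester and trifluoromethyl groups on neighbouring ring carbons. The second product is ethylene, made of C3 and C7.

Barriers from the reactant at its lowest located minimum, in electronic energy, in the gas phase, on geometries optimised at B3LYP-D3(BJ)/def2-SVP.

28.5 kcal/mol at B3LYP-D3(BJ)/def2-SVP, 26.4 kcal/mol at B3LYP-D3(BJ)/def2-TZVP: this step's barrier moves by -2.1 kcal/mol between the two.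

That move has a median of -2.5 kcal/mol in its class (78 steps computed alike) and runs from -2.8 kcal/mol to -2.1 kcal/mol in eight of ten: this step lies at the upper edge of that span.

What to allow for on a next step of this class computed alike: 0.4 kcal/mol around the barrier at B3LYP-D3(BJ)/def2-SVP with the class's median added, as in eight of ten or more of these steps.

Held against this step: the sum, 26.0 kcal/mol, lies 0.4 kcal/mol from the barrier at B3LYP-D3(BJ)/def2-TZVP, 26.4 kcal/mol: inside the allowance. With the geometries unchanged, a better level, ωB97M-V/def2-TZVP, gives this step a barrier of 34.8 kcal/mol.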